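`C[C:2](=O)[N:3](C)/[CH:5]=[N:7]/c1ccccc1Cl`

Groups at the reacting atoms, as drawn: N3 carries a methyl group, an acetyl group and C5; C5 carries one hydrogen and stands between the two nitrogens; N7 carries C5 and a benzene ring with a chlorine on the ring carbon ortho to the attachment point. The acetyl group is bonded to N3 through its carbonyl carbon C2, which also bears a methyl group and a doubly bonded oxygen. The reaction, with labels on the reacting atoms: `C[C:2](=O)[N:3](C)/[CH:5]=[N:7]/c1ccccc1Cl>>C[C:2](=O)[N:7](c1ccccc1Cl)/[CH:5]=[N:3]/C`. The step drawn here, read from left to right, is a 1,3-shift of an acyl group between the two nitrogens of an amidine.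

In the reactant, N3 is joined to C5 by a single bond and N7 to C5 by a double bond, so N3 has three neighbours and N7 has two. No atom in either structure carries a formal charge, and reactant and product are isomers. Four bonds change, all among C2, N3, C5 and N7. C2-N7 forms and C2-N3 breaks, so the acetyl group leaves one nitrogen and arrives on the other. N3-C5 rises to a double bond and C5-N7 drops to a single bond. In the product, N7 has three neighbours: the acetyl carbon C2, C5 and the chlorinated ring. N3 now has two, its methyl group and C5. The hydrogen on C5, the methyl group on C2, the carbonyl oxygen and the ring with its chlorine keep their places.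

Both barriers are electronic energies in the gas phase, counted from the reactant at its lowest located minimum, on geometries from B3LYP-D3(BJ)/def2-SVP. This step's barrier reads 38.6 kcal/mol at B3LYP-D3(BJ)/def2-SVP and 40.4 kcal/mol at ωB97M-V/def2-TZVP, a move by +1.8 kcal/mol. In its class, 68 steps computed alike, the same change comes to +1.3 kcal/mol in the median and to between +0.6 kcal/mol and +2.0 kcal/mol in eight of ten: this step lies inside that span. A next step of this class computed alike: its barrier at B3LYP-D3(BJ)/def2-SVP plus the class's median, give or take 0.7 kcal/mol, is what to expect at ωB97M-V/def2-TZVP: it held in eight of ten or more of these steps. For this step too the sum came within the allowance: 39.9 kcal/mol, 0.5 kcal/mol from its barrier at ωB97M-V/def2-TZVP; without the median added the miss is 1.8 kcal/mol; this step is itself among the 68 steps counted.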